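What do people mean by "the barrier" of this step, when one saddle point can be quoted as several different numbers?

Start with the drawing: `C=C[C:7]#[N+:2][O-:9].FC(F)(F)[C:1]#[C:6]C(F)(F)F>>C=C[c:7]1[n:2][o:9][c:6](C(F)(F)F)[c:1]1C(F)(F)F`. On the left, C7 carries a vinyl group and is triply bonded to N2, and N2 bears O9, with a formal plus on nitrogen and a formal minus on oxygen. In the other partner, C1 and C6 share a triple bond, and each of them holds a trifluoromethyl group. The new bonds are C7-C1 and O9-C6, and the product holds a five-membered ring made of C7, N2, O9, C6 and C1.

As drawn, from left to right, this step is a 1,3-dipolar cycloaddition of a nitrile oxide to an alkyne.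

From the structures alone, a forecaster reasoned that the two trifluoromethyl groups would pull electron density out of the triple bond and lower its unoccupied orbital. It reasoned that this orbital would pair well with the high occupied orbital of the nitrile oxide. The vinyl group was thought to help the same interaction. The forecaster expected these effects to bring the barrier below that of an unactivated alkyne. The forecaster reasoned that two pi bonds would be traded for two new single bonds, and it expected the step to release energy on that account.

Before any number, fix the convention: the setting, unless another is named: electronic energy, ωB97M-V/def2-TZVP//B3LYP-D3(BJ)/def2-SVP, the gas phase, with a barrier measured from the complex of the two partners.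

Here the calculation gives a barrier of 13.9 kcal/mol above the complex of the two partners, in electronic energy at ωB97M-V/def2-TZVP//B3LYP-D3(BJ)/def2-SVP in the gas phase. The blind forecast of 11.0 kcal/mol for the barrier in electronic energy above the complex of the two partners at ωB97M-V/def2-TZVP//B3LYP-D3(BJ)/def2-SVP in the gas phase proved 2.9 kcal/mol too low.

That is the bare electronic energy, and the other kinds of energy can now be taken in turn. Zero-point energy is the vibrational energy that a molecule keeps even in its lowest state. With that term included, the saddle point stands at a barrier of 13.9 kcal/mol above the complex of the two partners, in electronic energy with zero-point energy at ωB97M-V/def2-TZVP//B3LYP-D3(BJ)/def2-SVP in the gas phase. At B3LYP-D3(BJ)/def2-SVP in the gas phase, electronic energy with zero-point energy in place of electronic energy moves the barrier, counted from the complex of the two partners, by 0.0 kcal/mol: the two values count as about the same.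

Enthalpy comes next, with a barrier of 12.9 kcal/mol above the complex of the two partners, in enthalpy at ωB97M-V/def2-TZVP//B3LYP-D3(BJ)/def2-SVP in the gas phase. At B3LYP-D3(BJ)/def2-SVP in the gas phase, enthalpy in place of electronic energy moves the barrier, counted from the complex of the two partners, by 1.0 kcal/mol: the two values count as about the same.

Free energy brings a barrier of 16.7 kcal/mol above the complex of the two partners, in free energy (harmonic, 1 atm) at ωB97M-V/def2-TZVP//B3LYP-D3(BJ)/def2-SVP in the gas phase. At B3LYP-D3(BJ)/def2-SVP in the gas phase, free energy (harmonic, 1 atm) in place of electronic energy raises the barrier, counted from the complex of the two partners, by 2.8 kcal/mol.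

The treatment of the low modes then gives a barrier of 15.5 kcal/mol above the complex of the two partners, in free energy (low modes after Grimme, 1 atm) at ωB97M-V/def2-TZVP//B3LYP-D3(BJ)/def2-SVP in the gas phase. At B3LYP-D3(BJ)/def2-SVP in the gas phase, free energy (low modes after Grimme, 1 atm) in place of electronic energy raises the barrier, counted from the complex of the two partners, by 1.6 kcal/mol.

The standard state is the remaining choice, and the calculation has a barrier of 16.7 kcal/mol above the complex of the two partners, in free energy (harmonic, 1 M) at ωB97M-V/def2-TZVP//B3LYP-D3(BJ)/def2-SVP in the gas phase. Its counterpart with the low modes treated is a barrier of 15.5 kcal/mol above the complex of the two partners, in free energy (low modes after Grimme, 1 M) at ωB97M-V/def2-TZVP//B3LYP-D3(BJ)/def2-SVP in the gas phase.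

Now keep the structures and change only the method. On the geometries optimised at B3LYP-D3(BJ)/def2-SVP, the saddle point's and those of the minima on both sides, the barrier in electronic energy above the complex of the two partners in the gas phase comes to 12.3 kcal/mol at B3LYP-D3(BJ)/def2-SVP, 16.5 kcal/mol at M06-2X/def2-TZVP, 14.4 kcal/mol at ωB97X-D/def2-SVP, 15.8 kcal/mol at ωB97X-D/def2-TZVP and 13.9 kcal/mol at ωB97M-V/def2-TZVP.

Look at each shift on its own. First, set against B3LYP-D3(BJ)/def2-SVP, ωB97X-D/def2-SVP//B3LYP-D3(BJ)/def2-SVP raises the barrier, counted from the complex of the two partners, by 2.1 kcal/mol; both barriers are in electronic energy in the gas phase. Next, set against B3LYP-D3(BJ)/def2-SVP, ωB97X-D/def2-TZVP//B3LYP-D3(BJ)/def2-SVP raises the barrier, counted from the complex of the two partners, by 3.5 kcal/mol; both barriers are in electronic energy in the gas phase. Then, set against B3LYP-D3(BJ)/def2-SVP, M06-2X/def2-TZVP//B3LYP-D3(BJ)/def2-SVP raises the barrier, counted from the complex of the two partners, by 4.2 kcal/mol; both barriers are in electronic energy in the gas phase.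

Where does the step lead? The path closes with a reaction energy that comes to -77.6 kcal/mol between the minima at the two ends of the path, in electronic energy at B3LYP-D3(BJ)/def2-SVP in the gas phase. It also carries a reaction energy that comes to -83.8 kcal/mol between the minima at the two ends of the path, in electronic energy at ωB97M-V/def2-TZVP//B3LYP-D3(BJ)/def2-SVP in the gas phase. The blind forecast of -62.0 kcal/mol for the reaction energy in electronic energy between the minima at the two ends of the path at ωB97M-V/def2-TZVP//B3LYP-D3(BJ)/def2-SVP in the gas phase proved 21.8 kcal/mol too high.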